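`Clc1ccc([C:4](=[O:5])[SiH3:9])cc1>>Clc1ccc([C:4][O:5][SiH3:9])cc1`

`CC(C)(C)[C:4](=[O:5])[SiH3:9]>>CC(C)(C)[C:4][O:5][SiH3:9]`

As drawn, from left to right, either reaction is a 1,2-shift of silicon from carbon to oxygen in an acylsilane.

Both reactions share one reacting unit: a carbonyl group, with C4 double-bonded to O5, and a silyl group on C4 whose silicon atom Si9 carries three hydrogens. In each reactant, C4 has three neighbours: O5, Si9 and the group that varies. In both reactions the Si9-O5 bond forms, the Si9-C4 bond breaks, and C4-O5 drops to a single bond. The three hydrogens stay on Si9. The reactants differ in one group alone, and that group stands directly on C4, an atom that loses a bond. In the 4-chlorophenyl member it is a six-membered benzene ring, joined to C4 through one ring carbon, with a chlorine atom on the ring carbon para to that position. In the tert-butyl member it is a quaternary carbon bearing three methyl groups, joined to C4 through that carbon. As drawn, the bonds within either group stay as they are. Each product is a siloxycarbene: C4 is left with two bonds, one to O5 and one to the varied group, and O5 links C4 to Si9.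

Both levels use one set of geometries, optimised at B3LYP-D3(BJ)/def2-SVP; which barrier is the lower is said only for gaps over 1.0 kcal/mol; both members' barriers are counted from the reactant at its lowest located minimum; electronic energy and the gas phase apply to every barrier here. The barriers at B3LYP-D3(BJ)/def2-SVP are 34.9 kcal/mol for the 4-chlorophenyl member and 37.7 kcal/mol for the tert-butyl member: the 4-chlorophenyl member has the lower barrier, by 2.8 kcal/mol. At B3LYP-D3(BJ)/def2-TZVP the calculation gives 31.3 kcal/mol for the 4-chlorophenyl member and 33.8 kcal/mol for the tert-butyl member: the 4-chlorophenyl member has the lower barrier, by 2.5 kcal/mol. Going from B3LYP-D3(BJ)/def2-SVP to B3LYP-D3(BJ)/def2-TZVP, the barrier of the 4-chlorophenyl member moves by -3.6 kcal/mol, that of the tert-butyl member by -3.9 kcal/mol; the gap, the tert-butyl member's barrier less the 4-chlorophenyl member's, goes from +2.8 kcal/mol to +2.5 kcal/mol: a move of 0.3 kcal/mol. For the 98 pairs counted in this class, which 80 reactions make up, a gap moves by 0.2 kcal/mol in the median where a barrier moves by 3.5 kcal/mol (sizes alone), and by 0.5 kcal/mol or less in eight pairs of ten; of the 60 pairs whose gap is called at B3LYP-D3(BJ)/def2-SVP, the order at B3LYP-D3(BJ)/def2-TZVP is the same in 57, the reverse in none and too close to call in 3; this pair is one of those counted. For a further pair of this class, the gap at B3LYP-D3(BJ)/def2-TZVP is usually found within 0.5 kcal/mol of the gap at B3LYP-D3(BJ)/def2-SVP; the barriers themselves move at least twice as far: 3.5 kcal/mol in the median against 0.2 kcal/mol; how true either level is lies outside these numbers. With 0.3 kcal/mol, the move of this pair's gap lies within the allowance of 0.5 kcal/mol; the order of the two holds, with the 4-chlorophenyl member the lower at B3LYP-D3(BJ)/def2-SVP as at B3LYP-D3(BJ)/def2-TZVP.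

How often such an estimate holds was counted on some computed cases of the class; for further cases it may hold less often.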